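Start with the drawing alone: `C[N-:9][N+:1]#[C:4]c1ccccc1.Br[C:6]#[CH:5]>>C[n:9]1[n:1][c:4](-c2ccccc2)[c:6](Br)[cH:5]1`. C4 carries the phenyl ring and is triple-bonded to N1, which is joined to N9, the nitrogen with the methyl group. The formal plus charge stands on N1 and the formal minus charge on N9. In the partner `[CH:5]#[C:6]Br`, C6 bears the bromine and C5 bears a hydrogen.

As drawn, from left to right, this step is a 1,3-dipolar cycloaddition of a nitrile imine to an alkyne.

Two bonds form, C4-C6 and N9-C5. The carbon with the phenyl ring therefore meets the carbon with the bromine, and the nitrogen with the methyl group meets the carbon with the hydrogen. The product `Cn1cc(Br)c(-c2ccccc2)n1` holds a five-membered ring.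

What should one look for in the barrier? The forecaster reasoned that the phenyl group would spread out the dipole and slightly steady the reactant. That should add a little to the barrier. It expected the bromine to cost a little too, at the carbon that must meet the phenyl-bearing end. The forecaster reasoned that a barrier counted from a complex would also include the loss of a weak attraction between the partners.

And what of the far end of the path? The forecaster reasoned that two new sigma bonds and an aromatic ring would carry the step downhill, and that the dipole would start high in energy. It expected the bromine and the phenyl group to change this by a small amount.

Any number needs its terms fixed: what follows is electronic energy at ωB97M-V/def2-TZVP on geometries from B3LYP-D3(BJ)/def2-SVP in the gas phase, with each barrier counted from the complex of the two partners, wherever nothing else is named. How high is the saddle point, then? The calculation finds a barrier that comes to 11.7 kcal/mol above the complex of the two partners, in electronic energy at ωB97M-V/def2-TZVP//B3LYP-D3(BJ)/def2-SVP in the gas phase.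

The blind forecast of 13.0 kcal/mol for the barrier in electronic energy above the complex of the two partners at ωB97M-V/def2-TZVP//B3LYP-D3(BJ)/def2-SVP in the gas phase was 1.3 kcal/mol too high, which counts as a hit.

Is that figure tied to one method? With the saddle point and the minima on both sides kept as optimised at B3LYP-D3(BJ)/def2-SVP, the barrier in electronic energy above the complex of the two partners in the gas phase comes to 10.4 kcal/mol at B3LYP-D3(BJ)/def2-SVP, 9.6 kcal/mol at B3LYP/6-31G(d), 11.0 kcal/mol at B3LYP-D3(BJ)/def2-TZVP, 12.7 kcal/mol at ωB97X-D/def2-SVP and 11.7 kcal/mol at ωB97M-V/def2-TZVP.

What does each swap do alone, measured against the method behind the geometries? Take the first swap: in electronic energy in the gas phase, the change from B3LYP-D3(BJ)/def2-SVP to B3LYP/6-31G(d)//B3LYP-D3(BJ)/def2-SVP moves the barrier, counted from the complex of the two partners, by 0.8 kcal/mol: the two values count as about the same. Next comes the basis alone: in electronic energy in the gas phase, the change from B3LYP-D3(BJ)/def2-SVP to B3LYP-D3(BJ)/def2-TZVP//B3LYP-D3(BJ)/def2-SVP moves the barrier, counted from the complex of the two partners, by 0.6 kcal/mol: the two values count as about the same. The remaining swap replaces the functional: in electronic energy in the gas phase, the change from B3LYP-D3(BJ)/def2-SVP to ωB97X-D/def2-SVP//B3LYP-D3(BJ)/def2-SVP raises the barrier, counted from the complex of the two partners, by 2.3 kcal/mol.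

Does a surrounding medium disturb the figure? At B3LYP-D3(BJ)/def2-SVP, in electronic energy, a conductor-like polarizable continuum model of acetonitrile in place of the gas phase moves the barrier, counted from the complex of the two partners, by 0.3 kcal/mol: the two values count as about the same. A second treatment of that solvent comes next: at B3LYP-D3(BJ)/def2-SVP, in electronic energy, the SMD (solvation model based on density) continuum model of acetonitrile in place of the gas phase moves the barrier, counted from the complex of the two partners, by 0.7 kcal/mol: the two values count as about the same. Then the other solvent: at B3LYP-D3(BJ)/def2-SVP, in electronic energy, a conductor-like polarizable continuum model of toluene in place of the gas phase moves the barrier, counted from the complex of the two partners, by 0.2 kcal/mol: the two values count as about the same. Its second model remains: at B3LYP-D3(BJ)/def2-SVP, in electronic energy, the SMD (solvation model based on density) continuum model of toluene in place of the gas phase moves the barrier, counted from the complex of the two partners, by 0.3 kcal/mol: the two values count as about the same.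

Where does the step lead?

The path ends with a -109.5 kcal/mol reaction energy between the minima at the two ends of the path, in electronic energy at B3LYP-D3(BJ)/def2-SVP in the gas phase.

The same minima give a -113.5 kcal/mol reaction energy between the minima at the two ends of the path, in electronic energy at ωB97M-V/def2-TZVP//B3LYP-D3(BJ)/def2-SVP in the gas phase.

The blind forecast of -75.0 kcal/mol for the reaction energy in electronic energy between the minima at the two ends of the path at ωB97M-V/def2-TZVP//B3LYP-D3(BJ)/def2-SVP in the gas phase was 38.5 kcal/mol too high.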